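What can be read off the drawing alone? In `C[C:7](=[O:4])[O:2][CH2:9][CH2:5]CCl` the acyl carbon C7 carries a methyl group, the carbonyl oxygen O4 and the ester oxygen O2. O2 is bonded to the methylene carbon C9, and the neighbouring carbon C5 bears H5 and a chloromethyl group. To reach `C[C:7](=[O:2])[OH:4]` and `[CH2:9]=[CH:5]CCl`, H5-O4 forms, while H5-C5 breaks and C9-O2 breaks. The reacting atoms form a ring of six atoms at the transition state.

How high should such a step lie? The forecaster reasoned that the alkyl carbon-oxygen bond is strong and would be only partly repaid by the new oxygen-hydrogen bond and the developing double bond. It reasoned that the chloromethyl group should acidify H5, and that it should also disfavour positive charge growing at C9 and C5. The two effects were expected to cancel for the greater part. For the reaction energy, the forecaster argued that trading two sigma bonds for one sigma bond and one pi bond should cost energy, and that the terminal alkene would get no extra help from the chlorine.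

Before any number, the convention has to be known: energies are given in electronic energy at ωB97M-V/def2-TZVP//B3LYP-D3(BJ)/def2-SVP in the gas phase, unless something else is named, and a barrier is counted from the reactant at its lowest located minimum. The saddle point then stands at a barrier of 52.2 kcal/mol in electronic energy above the reactant at its lowest located minimum at ωB97M-V/def2-TZVP//B3LYP-D3(BJ)/def2-SVP in the gas phase. On that height, the blind forecast of 46.0 kcal/mol for the barrier in electronic energy above the reactant at its lowest located minimum at ωB97M-V/def2-TZVP//B3LYP-D3(BJ)/def2-SVP in the gas phase lies 6.2 kcal/mol under the calculated value. Between the two sides the calculation finds an 18.9 kcal/mol reaction energy in electronic energy between the separate, relaxed molecules of the two sides at ωB97M-V/def2-TZVP//B3LYP-D3(BJ)/def2-SVP in the gas phase. The blind forecast of 10.0 kcal/mol for the reaction energy in electronic energy between the separate, relaxed molecules of the two sides at ωB97M-V/def2-TZVP//B3LYP-D3(BJ)/def2-SVP in the gas phase lies 8.9 kcal/mol under the calculated value.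

Which other numbers belong to the same saddle point? With the vibrational ground level included, going from electronic energy to electronic energy with zero-point energy at B3LYP-D3(BJ)/def2-SVP in the gas phase lowers the barrier, counted from the reactant at its lowest located minimum, by 5.0 kcal/mol. The enthalpy of activation is the difference in enthalpy between the transition state and the reactant, that is, electronic energy plus zero-point and thermal terms. For that quantity, going from electronic energy to enthalpy at B3LYP-D3(BJ)/def2-SVP in the gas phase lowers the barrier, counted from the reactant at its lowest located minimum, by 4.8 kcal/mol. The next kind to ask about is free energy, where one obtains a barrier of 46.7 kcal/mol in free energy (harmonic, 1 atm) above the reactant at its lowest located minimum at ωB97M-V/def2-TZVP//B3LYP-D3(BJ)/def2-SVP in the gas phase. What does the treatment of the low modes change? It leads to a barrier of 46.9 kcal/mol in free energy (low modes after Grimme, 1 atm) above the reactant at its lowest located minimum at ωB97M-V/def2-TZVP//B3LYP-D3(BJ)/def2-SVP in the gas phase. And the standard state? With the other one the result is a barrier of 46.9 kcal/mol in free energy (low modes after Grimme, 1 M) above the reactant at its lowest located minimum at ωB97M-V/def2-TZVP//B3LYP-D3(BJ)/def2-SVP in the gas phase.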